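`CC(=O)[C:9]#[N+:8][O-:4].CC/[CH:7]=[CH:2]/[N+](=O)[O-]`

C9-C7 forms between the nitrile oxide carbon and the ethyl-bearing alkene carbon, and O4-C2 forms between the nitrile oxide oxygen and the nitro-bearing alkene carbon. As drawn, nothing has to be broken outright: C9-N8 drops from a triple to a double bond, and C7-C2 drops to a single bond. Whole step as drawn: `CC(=O)[C:9]#[N+:8][O-:4].CC/[CH:7]=[CH:2]/[N+](=O)[O-]>>CC[C@@H:7]1[C:9](C(C)=O)=[N:8][O:4][C@H:2]1[N+](=O)[O-]`.

The first molecule is the nitrile oxide `CC(=O)[C:9]#[N+:8][O-:4]`. Its reacting unit runs C9, N8, O4. C9 carries an acetyl group, N8 has the formal plus charge and O4 has the formal minus charge. So the two ends of this unit, C9 and O4, are the atoms that pick up new partners.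

The second molecule is the nitroalkene `CC/[CH:7]=[CH:2]/[N+](=O)[O-]`, with its double bond between C7 and C2. C2 carries the nitro group and one hydrogen. C7 carries an ethyl group and one hydrogen. The nitro and ethyl groups are drawn on opposite sides of the double bond.

The product is `CC[C@@H:7]1[C:9](C(C)=O)=[N:8][O:4][C@H:2]1[N+](=O)[O-]`, and it contains a five-membered ring. Going round it: C7, C9, N8, O4, C2, and back to C7. Every atom of both molecules ends up in this one product; nothing is lost. The acetyl group stays on C9, at the ring's only double bond. The nitro group stays on C2, right next to the ring oxygen O4. The ethyl group stays on C7, which sits between C9 and C2 in the ring. C7 and C2 each keep their hydrogen, and both are drawn with a defined configuration. N8 and O4 carry no formal charge in the product.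

This reaction's class has a card, which rests on 37 reactions of our own computing; each is, as drawn, a 1,3-dipolar cycloaddition of a nitrile oxide to an alkene, and has a path that joins its two ends; all of them pair a nitrile oxide with an (E)-1,2-disubstituted alkene, come from parent structures in which the group on the nitrile oxide's carbon and the (E) group on the beta carbon of the nitroalkene are varied, and have 13 to 16 non-hydrogen atoms in all. Energies are electronic energies at ωB97M-V/def2-TZVP//B3LYP-D3(BJ)/def2-SVP in the gas phase; a barrier counts from the separated molecules. Eight of ten barriers of the card lie between 8.7 kcal/mol and 14.1 kcal/mol; the median is 11.5 kcal/mol. Tried on its own members, each left out in turn, the median of the others misses the calculated barrier by 1.8 kcal/mol on the mean; 65% of these estimates lie within two kcal/mol. This reaction's own estimate, made without it, is 11.5 kcal/mol. Computed for this reaction itself, the barrier is 10.0 kcal/mol. This barrier lies inside the span in which eight of ten of the card's barriers lie. The estimate came out 1.5 kcal/mol too high, a miss about as large as the card's mean error of 1.8 kcal/mol. At the saddle point, C9-C7 measures 2.10 Å to 2.23 Å in eight of ten of the card's reactions, 2.19 Å by the card's estimate and 2.11 Å in the calculation; O4-C2 measures 2.22 Å to 2.42 Å in eight of ten of the card's reactions, 2.31 Å by the card's estimate and 2.45 Å in the calculation. By how far its bonds have changed, this is an early transition state.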